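The alkene `C/[CH:1]=[CH:3]/C(F)(F)F` carries a methyl group on C1 and a trifluoromethyl group on C3, placed on opposite sides of the double bond. Its partner `[CH:2]#[N+:9][CH2-:8]` is a chain of three heavy atoms: a terminal carbon C2 bearing one hydrogen, a central nitrogen N9 drawn with a positive formal charge, and a methylene end C8 drawn with a negative formal charge. In the labelled form the step is `[CH:2]#[N+:9][CH2-:8].C/[CH:1]=[CH:3]/C(F)(F)F>>C[C@H:1]1[CH2:8][N:9]=[CH:2][C@@H:3]1C(F)(F)F`. The two ends of the three-atom chain meet the two alkene carbons. C2-C3 forms at the carbon that bears the trifluoromethyl group, and C8-C1 forms at the carbon that bears the methyl group. C3-C1 drops to a single bond. The product `C[C@H:1]1[CH2:8][N:9]=[CH:2][C@@H:3]1C(F)(F)F` is a five-membered ring in which the formal charges are gone, N9 keeps a double bond to C2, and the methyl and trifluoromethyl groups stand on neighbouring ring carbons.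

The drawn structures say nothing about the height of the saddle point between the two sides. How high is it, and how does the number differ from one level of theory to another when the geometries are kept? For the energies a convention is needed: the level is B3LYP-D3(BJ)/def2-SVP in the gas phase and the energies are given in electronic energy, unless something else is named; a barrier is counted from the separated molecules. The optimised saddle point then stands for a barrier of 2.9 kcal/mol in electronic energy above the separated molecules at B3LYP-D3(BJ)/def2-SVP in the gas phase. Across the whole step the calculation finds a -71.2 kcal/mol reaction energy in electronic energy between the separate, relaxed molecules of the two sides at B3LYP-D3(BJ)/def2-SVP in the gas phase.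

Every other level is a single point on the same set of optimised structures, the saddle point and the minima on both sides. The level closest in name comes next, and it yields a barrier of 8.5 kcal/mol in electronic energy above the separated molecules at B3LYP/6-31G(d)//B3LYP-D3(BJ)/def2-SVP in the gas phase. Against the geometry's own level, in electronic energy in the gas phase, the change from B3LYP-D3(BJ)/def2-SVP to B3LYP/6-31G(d)//B3LYP-D3(BJ)/def2-SVP raises the barrier, counted from the separated molecules, by 5.6 kcal/mol. Its value for the whole step is a -68.0 kcal/mol reaction energy in electronic energy between the separate, relaxed molecules of the two sides at B3LYP/6-31G(d)//B3LYP-D3(BJ)/def2-SVP in the gas phase.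

With the same basis set a further level returns a barrier of 2.6 kcal/mol in electronic energy above the separated molecules at M06-2X/6-31G(d)//B3LYP-D3(BJ)/def2-SVP in the gas phase. Here, in electronic energy in the gas phase, the change from B3LYP-D3(BJ)/def2-SVP to M06-2X/6-31G(d)//B3LYP-D3(BJ)/def2-SVP moves the barrier, counted from the separated molecules, by 0.3 kcal/mol, which counts as about the same. The two sides are separated by a -81.2 kcal/mol reaction energy in electronic energy between the separate, relaxed molecules of the two sides at M06-2X/6-31G(d)//B3LYP-D3(BJ)/def2-SVP in the gas phase.

Back in the basis set of the geometry, another level leads to a barrier of 2.0 kcal/mol in electronic energy above the separated molecules at PBE0-D3(BJ)/def2-SVP//B3LYP-D3(BJ)/def2-SVP in the gas phase. In this case, in electronic energy in the gas phase, the change from B3LYP-D3(BJ)/def2-SVP to PBE0-D3(BJ)/def2-SVP//B3LYP-D3(BJ)/def2-SVP moves the barrier, counted from the separated molecules, by 0.9 kcal/mol, which counts as about the same. For the step as a whole it comes with a -81.2 kcal/mol reaction energy in electronic energy between the separate, relaxed molecules of the two sides at PBE0-D3(BJ)/def2-SVP//B3LYP-D3(BJ)/def2-SVP in the gas phase.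

What remains is the level with the triple-zeta basis set, for which the result is a barrier of 5.7 kcal/mol in electronic energy above the separated molecules at ωB97M-V/def2-TZVP//B3LYP-D3(BJ)/def2-SVP in the gas phase. Set beside the starting value, in electronic energy in the gas phase, the change from B3LYP-D3(BJ)/def2-SVP to ωB97M-V/def2-TZVP//B3LYP-D3(BJ)/def2-SVP raises the barrier, counted from the separated molecules, by 2.8 kcal/mol. The ring closure is assigned a -76.5 kcal/mol reaction energy in electronic energy between the separate, relaxed molecules of the two sides at ωB97M-V/def2-TZVP//B3LYP-D3(BJ)/def2-SVP in the gas phase.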